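`CC(C)/[CH:7]=[S+:9]/[O-:1].C[C:2]#[CH:4]`

Five atoms make up the ring in which the bonds change: C7, S9 and O1 of `CC(C)/[CH:7]=[S+:9]/[O-:1]`, and C2 and C4 of the alkyne. Two new bonds close that ring, C7-C2 and O1-C4. C7-S9 drops to a single bond and C2-C4 drops to a double bond. S9-O1 is drawn single on both sides, and the charges drawn on S9 and O1 are gone from the ring.

What is changed sits on C2. In one member the alkyne is `[CH:4]#[C:2]C`, with a methyl group on C2; in the other it is `[CH:4]#[C:2]c1cccs1`, with a 2-thienyl group on C2. The changed group therefore stands directly on a reacting atom, the one that takes on the new bond to C7. C4 carries hydrogen in both members. How high is the barrier in each member? And what becomes of the two new bonds at the transition state?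

Take the barrier. The level is ωB97M-V/def2-TZVP//B3LYP-D3(BJ)/def2-SVP in the gas phase and the energies are given in electronic energy, unless something else is named; a barrier is counted from the separated molecules. In the calculation, going from the methyl member to the 2-thienyl member lowers the barrier in electronic energy above the separated molecules at ωB97M-V/def2-TZVP//B3LYP-D3(BJ)/def2-SVP in the gas phase by 2.6 kcal/mol, from 24.5 kcal/mol to 21.9 kcal/mol. A second pair of barriers comes from the optimisation itself: the barrier in electronic energy above the separated molecules at B3LYP-D3(BJ)/def2-SVP in the gas phase for the methyl member, 13.8 kcal/mol, is higher than that for the 2-thienyl member, 9.8 kcal/mol.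

Now the transition states, with the bond that ends on the changed carbon. How long is C7-C2 at each saddle point? In the optimised structures, C7-C2 at the transition state of the 2-thienyl member, 2.43 Å, is longer than that bond at the transition state of the methyl member, 2.27 Å.

And the bond at the other end of the alkyne? Here, O1-C4 at the transition state of the methyl member, 2.10 Å, is longer than that bond at the transition state of the 2-thienyl member, 1.91 Å.

A second measure serves the next question: by bond order is meant the Wiberg bond order in the IAO basis, at B3LYP-D3(BJ)/def2-SVP. How far have the two forming bonds come in each member? The mean share of their change in bond order that the two forming bonds have made at the transition state of the methyl member, 31%, and that at the transition state of the 2-thienyl member, 32%, are about the same.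

How do the two bonds stand to each other within the methyl member? At the transition state of the methyl member, C7-C2 and O1-C4 are about equally far along.

Where on the path do the two saddle points lie? The transition state is early in both members.

How evenly do the two forming bonds change? The measure for this is the synchronicity, and the synchronicity at the transition state of the methyl member, 0.93, is larger than that at the transition state of the 2-thienyl member, 0.80.

Where does the step end? Each member closes to its ring, `C[C:2]1=[CH:4][O:1][S:9][C@H:7]1C(C)C` and `CC(C)[C@@H:7]1[S:9][O:1][CH:4]=[C:2]1c1cccs1`, with the group still on C2. For the step as a whole, the reaction energy in electronic energy between the separate, relaxed molecules of the two sides at ωB97M-V/def2-TZVP//B3LYP-D3(BJ)/def2-SVP in the gas phase for the 2-thienyl member, -53.2 kcal/mol, is lower than that for the methyl member, -50.9 kcal/mol.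

Does the C7-C2 distance at the transition state go along with the barrier here?

In this pair the lower barrier in electronic energy above the separated molecules at ωB97M-V/def2-TZVP//B3LYP-D3(BJ)/def2-SVP in the gas phase goes with the longer C7-C2 distance at the transition state.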